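`N[c:1]1[nH][n:12][n:4][cH:5]1>>N[C@:1]12N[N:12]1[N:4]=[CH:5]2` is the first reaction, and its four labelled atoms all sit in one five-membered ring. C1 is the ring carbon that carries the amino group. On one side C1 is joined to C5, the ring carbon that bears a hydrogen. On the other side it is joined to an unlabelled ring nitrogen that carries a hydrogen of its own. N12 comes next to that nitrogen, and N4 lies between N12 and C5. The reactant `N[c:1]1[nH][n:12][n:4][cH:5]1` is an amino-substituted triazole: three nitrogens in a row, two carbons, one ring.

`C[CH:10]([C:11]#N)[C:7](=O)[O:3]N>>C[CH:10]=[C:7]=O.N#[C:11][O:3]N` is the second reaction, and its four labelled atoms belong to an open chain. C10 is a carbon with one hydrogen and three carbon neighbours: a methyl group, the cyano carbon C11 and the carbonyl carbon C7. C7 carries its carbonyl oxygen, which has no label, and the singly bonded oxygen O3. O3 in turn bears an amino group. The reactant `C[CH:10]([C:11]#N)[C:7](=O)[O:3]N` reads like an ester whose oxygen is tied to nitrogen where a chemist usually sees carbon.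

What happens in the triazole? C1-N12 forms, a new bond that runs across the ring and skips the hydrogen-bearing nitrogen between the two atoms. Every bond of the old ring is still there in the product. The new bond divides the old ring into two rings that share it: a three-membered ring of C1, N12 and the hydrogen-bearing nitrogen, and a four-membered ring of C1, N12, N4 and C5. The other changes are shifts of bond order. Read with alternating double bonds, C1-C5 drops to a single bond, N4-N12 drops to a single bond, and C5-N4 rises to a double bond. In the product `N[C@:1]12N[N:12]1[N:4]=[CH:5]2` C1 has four single bonds, to the amino nitrogen, to the ring nitrogen with its hydrogen, to N12 and to C5, and it is drawn as a stereocentre.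

What happens in the chain? C10-C11 breaks and C7-O3 breaks, and O3-C11 forms. C10-C7 rises to a double bond. In plain terms the cyano group leaves C10 and lands on O3, and O3 lets go of C7. At the transition state the reacting atoms C10, C11, O3 and C7 form a ring of four atoms. Two molecules come out. One is `C[CH:10]=[C:7]=O`, a ketene with the methyl group still on C10. The other is `N#[C:11][O:3]N`, in which O3 sits between the cyano carbon C11 and the amino nitrogen.

Where are the two alike, read off the drawings? Each starts from one neutral molecule with an amino group on it, and in each the hydrogens stay on the atoms that held them. Where do they part? The first reaction keeps every atom in one molecule and ends with two fused rings where one ring stood. The second reaction has no ring in its reactant or in its products, contains oxygen, and ends with two separate molecules. In the first reaction one bond is new and all the old ones remain; in the second one bond is new and two are gone. Much else differs between them, as the drawings show. On the points that this comparison looks at, the second reaction turns one molecule into two, the first reaction one into one; in neither is a hydrogen among the atoms whose bonds form or break.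

How high is each barrier, and what happens to it on the way from the bare electronic energy to a free energy?

The level is ωB97M-V/def2-TZVP on geometries from B3LYP-D3(BJ)/def2-SVP in the gas phase throughout; each barrier is counted from the minimum at the reactant end of the path. The frequencies at B3LYP-D3(BJ)/def2-SVP give the zero-point and thermal terms; the temperature is 298.15 K. From electronic energy to free energy, the first reaction's barrier in kcal/mol reads 89.8, 86.9 (zero-point energy added), 86.9 (enthalpy), 87.0 (free energy, harmonic, 1 atm), 87.0 (free energy, low modes after Grimme, 1 M). The barrier of the second reaction, kind by kind, in kcal/mol: 87.9 (electronic energy), 85.2 (with zero-point energy), 85.2 (enthalpy), 85.7 (free energy, harmonic, 1 atm), 85.5 (free energy, low modes after Grimme, 1 M).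

What does the zero-point energy do to each? In the calculation, adding zero-point energy moves the first reaction's barrier by -2.9 kcal/mol and the second's by -2.7 kcal/mol: about the same step in both. And the step from enthalpy to free energy? By the computed thermal terms, going from enthalpy to free energy (harmonic, 1 atm) moves the first reaction's barrier by +0.1 kcal/mol and the second's by +0.5 kcal/mol: about the same step in both. A move of the standard state from 1 atm to 1 M changes neither free-energy barrier: one species goes in and one saddle point comes out in each reaction.

How do the two zero-point steps sit among other computed reactions of their own kind? Set against its own group, the first reaction's zero-point step, -2.9 kcal/mol, lies between the first and the last tenth of the 5,363 computed reactions in which one molecule stays one: median -2.2 kcal/mol, first and last tenth -3.9 kcal/mol and -0.9 kcal/mol. -2.7 kcal/mol is the second reaction's zero-point step; the 1,588 computed reactions in which one molecule ends as more have a median of -4.2 kcal/mol, with the first tenth at -6.1 kcal/mol and the last at -2.3 kcal/mol: it lies between the two tenths.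

Which barrier stands above the other, and does the answer depend on the kind of energy? The calculation finds that the first reaction's barrier less the second's is +1.9 kcal/mol in electronic energy and +1.5 kcal/mol in free energy (low modes after Grimme, 1 M): the gap moves by less than 1.0 kcal/mol. Is there a habit among pairs like this one? Seen beside other computed pairs, this pair's two zero-point steps are about the same; in 66 of 100 pairs of this kind the zero-point step is the lower for the reaction whose molecule ends as more.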